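Where on the way from this diazo compound and the alkyne to the ring does the transition state lie, and how high is it?

Good question, and we can take it slowly, starting from the drawing. The reaction is `CC[C:5](C(=O)OC)=[N+:4]=[N-:9].C[C:3]#[CH:8]>>CC[C@:5]1(C(=O)OC)[N:4]=[N:9][C:3](C)=[CH:8]1`.

Start with C5, the carbon of the diazo unit. It carries an ethyl group and a methyl ester group, and it is joined by a double bond to N4, which carries the formal positive charge. N4 is joined in turn to the terminal N9, which carries the formal negative charge. On the other partner, C3 carries a methyl group and C8 carries a hydrogen, and the two are joined by a triple bond. The step drawn here, read from left to right, is a 1,3-dipolar cycloaddition of a diazo compound to an alkyne.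

Now read the right-hand side with me. Two bonds form, C5-C8 and N9-C3, and they close a ring of five atoms: C5, N4, N9, C3 and C8. C5 keeps its ethyl and ester groups, C3 keeps its methyl group and C8 keeps its hydrogen. C5-N4 drops to a single bond, and C8-C3 is drawn double in the ring. As drawn, the ring carries no formal charges.

For all that comes next, here the level is B3LYP-D3(BJ)/def2-SVP in the gas phase, energies are told in electronic energy and a barrier is measured from the complex of the two partners, save where something else is named. By bond order is meant the Wiberg bond order in the IAO basis.

For the atom pairs C5-C8 and N9-C3, the point at 24% of the stretch of the path in which the bonds change has an electronic energy at B3LYP-D3(BJ)/def2-SVP in the gas phase of 19.6 kcal/mol above the complex of the two partners, with 2.30 Å for C5-C8 (bond order 0.20), 2.37 Å for N9-C3 (0.18). Where does the transition state lie? The transition state is reached at 33% of the stretch of the path in which the bonds change. How high does it stand? The climb to this transition state comes out as a 20.8 kcal/mol barrier at B3LYP-D3(BJ)/def2-SVP in the gas phase, in electronic energy, above the complex of the two partners. Beside it stands a 22.5 kcal/mol barrier at ωB97M-V/def2-TZVP//B3LYP-D3(BJ)/def2-SVP in the gas phase, in electronic energy, above the complex of the two partners.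

At the transition state the reacting atoms form a ring of five atoms, and the ester group on C5 stands s-trans: the oxygen of its carbonyl group lies on the side of its bond to C5 away from the double bond C5-N4. How far have the two forming bonds come there? At the transition state the two forming bonds stand, on average, at 28% of their change in bond order; under 40% counts as early and over 60% as late, so it is early; the per cent of the stretch measures something else, the place on the way. Along the path the bonds change in one stage.

For C5-C8 and N9-C3 again, the point at 96% of the stretch of the path in which the bonds change has an electronic energy at B3LYP-D3(BJ)/def2-SVP in the gas phase of 29.3 kcal/mol below the complex of the two partners, with 1.58 Å for C5-C8 (bond order 0.95), 1.58 Å for N9-C3 (0.96). From the point at 96% of that stretch the energy has 9.6 kcal/mol yet to fall to the minimum at the product end of the path. The step has a reaction energy of -38.9 kcal/mol at B3LYP-D3(BJ)/def2-SVP in the gas phase, in electronic energy, between the minima at the two ends of the path.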